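Which groups sit on or next to the reacting atoms of this step, drawn as `C/[N+:1]([CH2-:2])=[CH:9]\C#N.NC(=O)[CH:7]=[CH2:4]>>C[N:1]1[CH2:2][C@@H:7](C(N)=O)[CH2:4][C@@H:9]1C#N`?

As drawn, from left to right, this step is a 1,3-dipolar cycloaddition of an azomethine ylide to an alkene.

The ylide on the left has a methyl group on N1, and N1 bears a formal positive charge. C2, a methylene carbon bonded to N1, bears the formal negative charge. C9 carries a cyano group and one hydrogen, and a double bond ties it to N1. The alkene, the second molecule on the left, has a carbamoyl group and one hydrogen on C7, while C4 is its methylene end.

What stands on the right? Two molecules have become one neutral molecule, a pyrrolidine: a saturated five-membered ring of one nitrogen and four carbons. C7 and C9 are stereocentres, each with the configuration drawn.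

Which bonds are new? Two bonds form, C9-C4 and C2-C7, and each joins a substituted carbon to a methylene carbon.

Which bonds are gone? No sigma bond breaks in the drawing. C4-C7 drops to a single bond, and the double bond at N1 is drawn single on the product side. The formal charges on N1 and C2 are gone as well.

Each reaction energy is the difference between the separate, relaxed molecules of the two sides: what the product side has, less what the reactant side has; energies, geometries and harmonic frequencies alike come from B3LYP-D3(BJ)/def2-SVP, gas phase; throughout this class two molecules become one.

A correction of +5.2 kcal/mol leads from this step's reaction energy of -56.7 kcal/mol in electronic energy to -51.5 kcal/mol with zero-point energy.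

Zero-point energy is what vibrations hold even at absolute zero; where two molecules join, part of their translation and rotation turns into new vibrations, which add to the product side's zero-point energy.

Over 22,029 computed steps of every class in which two molecules become one (up to 28 non-hydrogen atoms), the corrections have their median at +4.5 kcal/mol; +3.4 kcal/mol to +5.6 kcal/mol holds four in five; for a similar step of a class not counted here: add 4.5 kcal/mol to its electronic reaction energy; margin 1.1 kcal/mol. That margin comes from the classes counted, most of them cycloadditions, and holds less often outside them.

Narrowed to this class (449 counted steps) the median correction is +5.2 kcal/mol and four in five fall between +4.6 kcal/mol and +6.3 kcal/mol; this step's own correction lies inside that range.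

With the class known, add 5.2 kcal/mol to a further step's electronic reaction energy to get the one with zero-point energy, with a margin of 1.1 kcal/mol (how far that range reaches from its median); neither margin says how accurate a reaction energy is at this level: each measures the spread of the correction.

Worked on this step, the rule by the count of molecules gives -52.2 kcal/mol; computed: -51.5 kcal/mol; 0.7 kcal/mol apart, inside the count's margin of 1.1 kcal/mol.

The class's rule on this step: -56.7 kcal/mol plus 5.2 kcal/mol gives -51.5 kcal/mol, which is the computed value to the tenth; the nearer estimate is the class's.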